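`N#C[C:1]#[N+:3][O-:7].O=C/[CH:5]=[CH:8]/Cl`

Look at the ring before anything else. The reacting atoms form a ring of five: C1, N3 and O7 from one molecule, C5 and C8 from the other. The three-atom partner is `N#C[C:1]#[N+:3][O-:7]`, with a cyano group on C1, a formal positive charge on N3 and a formal negative charge on O7. The two-atom partner is `O=C/[CH:5]=[CH:8]/Cl`, an alkene that carries an aldehyde group on C5 and a chlorine on C8. The ring they close is that of `N#C[C:1]1=[N:3][O:7][C@H:5](C=O)[C@H:8]1Cl`.

What has to happen to the bonds? Two new bonds are needed. C1-C8 forms, and O7-C5 forms. Inside the partners, C1-N3 drops to a double bond and C8-C5 drops to a single bond. You can read all of that off the drawings.

What do the drawings leave open? Where on the path does the transition state lie? How high is the barrier? And how do the atoms of the two new bonds stand at different places along the way? You need a few conventions to follow the answers. For the bonds, bond orders are Wiberg bond orders in the IAO basis and charges are IAO charges. For the energies, what follows is electronic energy at B3LYP-D3(BJ)/def2-SVP in the gas phase wherever nothing else is named, with each barrier counted from the complex of the two partners.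

Now walk the path from the reactant end. Keep your eye on the two gaps that must close, the one from C1 to C8 and the one from O7 to C5. In the calculation, at 3% of the stretch of the path in which the bonds change the electronic energy at B3LYP-D3(BJ)/def2-SVP in the gas phase is 9.2 kcal/mol above the complex of the two partners, with C1-C8 at 2.49 Å (bond order 0.07), O7-C5 at 2.58 Å (0.04).

Where is the top? According to the computed path, the transition state comes at 30% of the stretch of the path in which the bonds change. In terms of the bond changes, judged by how far the bond changes have come, the transition state is early. How many stages does the path have? Here the path has a single stage.

Move on past the top and look at the same two contacts again, each with its length and its bond order. On the product side of the saddle point, at 49% of the stretch of the path in which the bonds change the electronic energy at B3LYP-D3(BJ)/def2-SVP in the gas phase is 9.9 kcal/mol above the complex of the two partners, with C1-C8 at 1.86 Å (bond order 0.65), O7-C5 at 2.22 Å (0.39).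

You may also ask when each new bond reaches its midpoint. For the carbon-carbon contact, C1-C8 is half changed at 40% of the stretch of the path in which the bonds change. For the oxygen-carbon contact, O7-C5 is half changed at 57% of that stretch.

That leaves the height of the climb. The path you have just walked has a 15.8 kcal/mol barrier in electronic energy above the complex of the two partners at B3LYP-D3(BJ)/def2-SVP in the gas phase. What does a second method make of the same geometries? It gives an 18.0 kcal/mol barrier in electronic energy above the complex of the two partners at ωB97M-V/def2-TZVP//B3LYP-D3(BJ)/def2-SVP in the gas phase.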